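If I work out this barrier in two ways on the same geometries, how far apart do the two values lie, and what do I allow for on a next step of its kind?

Begin with the groups at the reacting atoms in the reaction as drawn, `C[C@@H]1[C@@H](C(F)(F)F)[C@:9]2(C)[N:7]=[CH:4][C@H:2]1[N:8]=[N:3]2>>C[C@@H]1[C@@H](C(F)(F)F)[C:9](C)=[N:7][CH:4]=[CH:2]1.[N:8]#[N:3]`: C9 bears a methyl group, and its ring neighbour carries the trifluoromethyl group; C2 bears one hydrogen, and its ring neighbour carries the other methyl group. The step drawn here, read from left to right, is a retro-Diels-Alder loss of dinitrogen from the bicyclic adduct of an azine and an alkene. In the reactant, C9 and C2 are the bridgeheads of a bicycle with three bridges of two atoms each: N7 and C4, joined by a double bond; N3 and N8, also joined by a double bond; and the two substituted carbons. The C9-N3 bond breaks and the N8-C2 bond breaks. N3 and N8 leave as dinitrogen, and N3-N8 rises to a triple bond. What stays behind is a single six-membered ring with N7 as its one nitrogen. In that ring C9-N7 rises to a double bond, C2-C4 rises to a double bond, and C4-N7 drops to a single bond.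

The geometries come from B3LYP-D3(BJ)/def2-SVP; the barriers, electronic energies in the gas phase, count from the reactant at its lowest located minimum. +0.4 kcal/mol: by so much this step's barrier moves from B3LYP/def2-SVP, 6.7 kcal/mol, to B3LYP-D3(BJ)/def2-SVP, 7.1 kcal/mol. Its class, 376 steps computed alike, has a median of +0.3 kcal/mol for that change, with eight of ten from +0.1 kcal/mol to +0.6 kcal/mol: this step lies inside that span. In the median the class hardly moves, by +0.3 kcal/mol: what matters is the allowance; what carries over to a next step computed alike is the barrier at B3LYP/def2-SVP plus the class's median, with an allowance of 0.3 kcal/mol, as an estimate of the barrier at B3LYP-D3(BJ)/def2-SVP: of the steps counted, eight of ten or more bear that out. On this step itself the barrier at B3LYP/def2-SVP lies 0.4 kcal/mol from the one at B3LYP-D3(BJ)/def2-SVP; the median added brings it to 7.0 kcal/mol, 0.1 kcal/mol away: within the allowance. This step is itself among the 376 steps counted.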